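Let us put both ethers on the board, `[CH2:7]=[CH:4][O:3][CH2:5][C:1]#[C:9]C1OCCO1` with the cyclic acetal group and `[CH2:7]=[CH:4][O:3][CH2:5][C:1]#[C:9]c1ccc([N+](=O)[O-])cc1` with the 4-nitrophenyl group. We read the chain the same way in each: a vinyl group, C4 and C7, on O3, then C5, then the triple bond from C1 to C9. The group we vary stands on C9, an atom that gains a bond in this step. In the first member that group joins C9 through an acetal carbon, which bears two oxygens in a ring of five atoms. In the second a benzene ring joins C9, with the nitro group at the para carbon. The labelled step for the first member is `C1COC([C:9]#[C:1][CH2:5][O:3][CH:4]=[CH2:7])O1>>C1COC([C:9]([CH2:7][CH:4]=[O:3])=[C:1]=[CH2:5])O1`. Reading the labels, C7-C9 forms, O3-C5 breaks, C4-O3 rises to a double bond, C7-C4 drops to a single bond, C1-C9 drops to a double bond, and C5-C1 rises to a double bond. The atoms C7, C4, O3, C5, C1 and C9 form a ring of six atoms at the transition state.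

From the structures the forecaster reasoned that C7 should act as the electron-rich end and C9 as the carbon that accepts it. It expected a barrier that would fall as C9 is made poorer in electrons and as the partial double bond developing there could be delocalized. The 4-nitrophenyl group was thought to do both, through conjugation with the alkyne and a nitro group that would pull density out of the ring. The acetal carbon of the first member would offer inductive withdrawal alone, with no conjugation to C9. The forecaster concluded that the 4-nitrophenyl member would have the lower barrier. It also put a figure on the gap by which that member would lie below the other, and it expected the remote para position to limit that gap.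

Energies are given in electronic energy at ωB97M-V/def2-TZVP//B3LYP-D3(BJ)/def2-SVP in the gas phase, unless something else is named, and a barrier is counted from the minimum at the reactant end of the path. The blind forecast that the 4-nitrophenyl member would have the lower barrier does not hold: the barrier in electronic energy above the minimum at the reactant end of the path at ωB97M-V/def2-TZVP//B3LYP-D3(BJ)/def2-SVP in the gas phase for the 1,3-dioxolan-2-yl member, 28.6 kcal/mol, is lower than that for the 4-nitrophenyl member, 32.6 kcal/mol. On the size of the gap, the blind forecast of 2.0 kcal/mol for the gap by which the 4-nitrophenyl member would lie below the other, both barriers taken in electronic energy above the minimum at the reactant end of the path at ωB97M-V/def2-TZVP//B3LYP-D3(BJ)/def2-SVP in the gas phase, came out 6.0 kcal/mol too large. Stated as one difference, the barrier in electronic energy above the minimum at the reactant end of the path at ωB97M-V/def2-TZVP//B3LYP-D3(BJ)/def2-SVP in the gas phase of the 1,3-dioxolan-2-yl member lies 4.0 kcal/mol below that of the 4-nitrophenyl member.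

Let us look at each member's transition state. The varied group stands on C9, and the new bond ends there. C7-C9 at the transition state of the 1,3-dioxolan-2-yl member, 2.10 Å, is shorter than that bond at the transition state of the 4-nitrophenyl member, 2.21 Å. Now the bond that breaks: O3-C5 at the transition state of the 4-nitrophenyl member, 1.82 Å, is longer than that bond at the transition state of the 1,3-dioxolan-2-yl member, 1.70 Å.

For the next comparison, the bond orders are of Wiberg's kind, in the IAO basis, at B3LYP-D3(BJ)/def2-SVP. The mean share of their change in bond order that the two forming and breaking bonds have made at the transition state of the 4-nitrophenyl member, 40%, and that at the transition state of the 1,3-dioxolan-2-yl member, 38%, are about the same. Placing each saddle point on its path, the transition state of the 1,3-dioxolan-2-yl member is early, and the transition state of the 4-nitrophenyl member is central. How evenly do the two bonds change? The synchronicity at the transition state of the 4-nitrophenyl member, 0.84, is smaller than that at the transition state of the 1,3-dioxolan-2-yl member, 0.98. At the transition state of the 1,3-dioxolan-2-yl member, C7-C9 and O3-C5 are about equally far along.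

The step ends at `C=C=C(CC=O)C1OCCO1` and `C=C=C(CC=O)c1ccc([N+](=O)[O-])cc1`, and the reaction energy in electronic energy between the minima at the two ends of the path at ωB97M-V/def2-TZVP//B3LYP-D3(BJ)/def2-SVP in the gas phase for the 4-nitrophenyl member, -20.5 kcal/mol, is higher than that for the 1,3-dioxolan-2-yl member, -25.3 kcal/mol.

And the C7-C9 distance at the transition state: does it go along with the barrier here?

In this pair the lower barrier in electronic energy above the minimum at the reactant end of the path at ωB97M-V/def2-TZVP//B3LYP-D3(BJ)/def2-SVP in the gas phase goes with the shorter C7-C9 distance at the transition state.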